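I see what the forecaster saw: `c1nc2c(c(n1)N)n[c:8](n2[C@@H]1CC[C@H](O1)CO)[CH:4]=[CH2:6].F[C:2](F)F>>F[C:2](F)([CH2:6][CH:4][c:8]1n([C@H]2O[C@@H](CC2)CO)c2ncnc(N)c2n1)F`. The forecaster thought the trifluoromethyl radical strongly electrophilic and very reactive. What happens here is an attack of a carbon radical at the methylene end of a vinyl arene.

I read the drawing next. The vinyl group stands on C8 of the purine. C4 is its inner carbon and C6 is its methylene end. The new bond C6-C2 forms between that methylene end and the radical carbon. C6-C4 drops to a single bond. In the product the unpaired electron sits on C4.

Now the forecast, step by step. The forecaster reasoned that the vinyl group conjugated with the aminopurine would offer a fairly high-lying filled pi orbital. It thought charge transfer from the alkene to the radical should work with the strong exothermicity of forming a carbon-carbon bond at the expense of a pi bond. It expected the new radical at C4 to be delocalised into the purine, much like a benzylic radical. The forecaster concluded that these points meant a very early transition state. It reasoned that the radical should first lie weakly bound over the pi system. It judged that this binding should raise the barrier counted from there. The forecaster expected C6-C2 to stay long at the saddle point, slightly longer than in addition to plain ethylene.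

That is the whole forecast. I commit to checking it one item at a time. Energy comes first, and I fix the convention for it now.

Both energies and geometries were computed with the neural network potential OrbMol v2. The measure is gas-phase electronic energy, from the partners' complex.

Now the barrier. The calculation yields a 2.7 kcal/mol barrier. The blind guess of 2.5 kcal/mol for the barrier turned out 0.2 kcal/mol too low. Just one starting conformer and arrangement of the partners was followed.

Next, the energy of the whole step. The step comes with a -46.0 kcal/mol reaction energy, from start to end of the path.

Geometry is next. I want the bonds of the vinyl unit in each picture, one picture at a time. I read C6-C4 at 1.33 Å at the path's start and C4-C8 at 1.46 Å at the reactant end of the path. Then I read C6-C4 at 1.34 Å in the transition state and C4-C8 at 1.46 Å at the saddle point. Then come C6-C4 at 1.49 Å at the end of the path and C4-C8 at 1.39 Å at the product end.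

Now the new bond. I take its finished form as my reference: C6-C2 at 1.51 Å at the path's end. One length remains, and I commit to reading it now. The computed structure shows C6-C2 of length 2.53 Å at the saddle point. The guess of 2.42 Å for C6-C2 turned out 0.11 Å too short. The potential was fitted to ωB97M-V with def2-TZVPD.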